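I start with the drawing: `COC(=O)[CH:5]=[N+:1]=[N-:8].COC(=O)[C:7]#[C:4]C(F)(F)F>>COC(=O)[C@@H:5]1[N:1]=[N:8][C:7](C(=O)OC)=[C:4]1C(F)(F)F`. On the left, C5 carries an ester group and one hydrogen. Next to it stands N1 with the formal plus charge, and N8 at the end of the chain has the formal minus. In the second molecule, C7 and C4 share a triple bond. C7 carries an ester group and C4 carries a trifluoromethyl group.

Now I turn to the product. C5 is bonded to C4 there, and N8 is bonded to C7, so two bonds form. C5, N1, N8, C7 and C4 make a ring of five atoms in the product. C5-N1 drops to a single bond. C4-C7 is triple on the left and double on the right. C5 keeps its ester group and its hydrogen.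

The step drawn here, read from left to right, is a 1,3-dipolar cycloaddition of a diazo compound to an alkyne.

At the saddle point the reacting atoms form a ring of five atoms. That saddle point and the minima on both sides were optimised at B3LYP-D3(BJ)/def2-SVP, in the gas phase. Every other level here is a single point on those structures. Two things are open. How high is the barrier at each level? How far does each level stand from the level of the optimisation?

Unless something else is named, barriers are counted from the separated molecules and given in electronic energy, in the gas phase, at B3LYP-D3(BJ)/def2-SVP.

I take the shifts level by level and begin here: from B3LYP-D3(BJ)/def2-SVP to M06-2X/6-31G(d)//B3LYP-D3(BJ)/def2-SVP the barrier, counted from the separated molecules, rises by 1.7 kcal/mol; both barriers are in electronic energy in the gas phase. Next, from B3LYP-D3(BJ)/def2-SVP to PBE0-D3(BJ)/def2-SVP//B3LYP-D3(BJ)/def2-SVP the barrier, counted from the separated molecules, moves by 0.7 kcal/mol: the two values count as about the same; both barriers are in electronic energy in the gas phase. I move on to the third single point: from B3LYP-D3(BJ)/def2-SVP to ωB97X-D/def2-SVP//B3LYP-D3(BJ)/def2-SVP the barrier, counted from the separated molecules, rises by 3.0 kcal/mol; both barriers are in electronic energy in the gas phase. I keep that name and change the basis set: from B3LYP-D3(BJ)/def2-SVP to ωB97X-D/def2-TZVP//B3LYP-D3(BJ)/def2-SVP the barrier, counted from the separated molecules, rises by 7.2 kcal/mol; both barriers are in electronic energy in the gas phase.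

Now I write down the barriers themselves, in the same order of levels. In the calculation, the barrier in electronic energy above the separated molecules in the gas phase, always with the saddle point and the minima on both sides as optimised at B3LYP-D3(BJ)/def2-SVP, comes to 7.0 kcal/mol at B3LYP-D3(BJ)/def2-SVP, 8.7 kcal/mol at M06-2X/6-31G(d), 6.3 kcal/mol at PBE0-D3(BJ)/def2-SVP, 10.0 kcal/mol at ωB97X-D/def2-SVP and 14.2 kcal/mol at ωB97X-D/def2-TZVP.

What remains is the other end of the path. What energy does the whole step carry, from the two starting molecules to the product? I begin with a reaction energy that comes to -49.8 kcal/mol between the separate, relaxed molecules of the two sides, in electronic energy at B3LYP-D3(BJ)/def2-SVP in the gas phase. Then comes a reaction energy that comes to -55.7 kcal/mol between the separate, relaxed molecules of the two sides, in electronic energy at M06-2X/6-31G(d)//B3LYP-D3(BJ)/def2-SVP in the gas phase. The third entry is a reaction energy that comes to -58.1 kcal/mol between the separate, relaxed molecules of the two sides, in electronic energy at PBE0-D3(BJ)/def2-SVP//B3LYP-D3(BJ)/def2-SVP in the gas phase. I note next a reaction energy that comes to -56.0 kcal/mol between the separate, relaxed molecules of the two sides, in electronic energy at ωB97X-D/def2-SVP//B3LYP-D3(BJ)/def2-SVP in the gas phase. I finish with a reaction energy that comes to -48.9 kcal/mol between the separate, relaxed molecules of the two sides, in electronic energy at ωB97X-D/def2-TZVP//B3LYP-D3(BJ)/def2-SVP in the gas phase.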